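`C[CH:8](C)[NH:4][CH:7]=[O:3]`

Two methyl groups and a hydrogen sit on C8, one hydrogen sits on N4, and one hydrogen sits on C7 beside the carbonyl oxygen O3, in the step drawn as `C[CH:8](C)[NH:4][CH:7]=[O:3]>>[H]/[N:4]=[CH:7]/[O:3][CH:8](C)C`. A class here gathers steps in which the same bonds change; in this step a carbon-oxygen bond forms, a carbon-nitrogen bond breaks, a carbon-nitrogen single bond becomes a double bond and a carbon-oxygen double bond becomes a single bond; its fellow members are steps that start from one molecule, from two public data sets, recomputed here. For the class it counts which bonds change and which of them share an atom, nothing else in the molecule; no member has more than 10 non-hydrogen atoms.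

What is the starting molecule? It is a secondary amide, the formamide of isopropylamine: N4 joins C8, the central carbon of the isopropyl group, to the carbonyl carbon C7. One molecule stands on each side of the arrow, and the two are isomers.

Which bonds change? C8-N4 breaks and C8-O3 forms, so the isopropyl group passes from nitrogen to oxygen. N4-C7 rises to a double bond and C7-O3 drops to a single bond.

What ring do the reacting atoms make? At the saddle point C8, N4, C7 and O3 form a ring of four atoms.

What is the product? It is an imidate. C8 now bears oxygen where nitrogen stood, O3 bears two carbons, and N4 bears one hydrogen and its double bond to C7.

Counted from the minimum at the reactant end of the path: electronic energies, gas phase, geometries from B3LYP-D3(BJ)/def2-SVP throughout. 70.0 kcal/mol at B3LYP/def2-SVP, 69.2 kcal/mol at B3LYP-D3(BJ)/def2-SVP: this step's barrier moves by -0.8 kcal/mol between the two. Among the 122 steps of its class computed alike the median move is +0.3 kcal/mol; between -0.5 kcal/mol and +1.0 kcal/mol lie eight of ten: this step lies under the lower end of that span. A small median move, +0.3 kcal/mol: the allowance is what to mind; for a next step of this class computed alike, add the class's median to its barrier at B3LYP/def2-SVP and allow 0.8 kcal/mol either way for the barrier at B3LYP-D3(BJ)/def2-SVP: in the class itself that held for eight of ten or more of the steps. Left as it stands, this step's 70.0 kcal/mol at B3LYP/def2-SVP lies 0.8 kcal/mol from its barrier at B3LYP-D3(BJ)/def2-SVP; with the median added the sum reads 70.3 kcal/mol and misses by 1.1 kcal/mol: outside the allowance; on this step the median added makes the miss larger, not smaller. This step is one of the 122 steps counted.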